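In `CO[c:9]1c(=O)o[cH:1][cH:6][cH:8]1.C[C:5]#[CH:2]>>CO[C@:9]12C(=O)O[C@H:1]([CH:6]=[CH:8]1)[CH:2]=[C:5]2C` a methoxy group sits on C9 of the pyrone, and this carbon is also bonded to the ring carbonyl carbon and to C8. The other reacting carbon of the ring, C1, carries one hydrogen and is bonded to the ring oxygen and to C6. C6 and C8 stand between the two reacting carbons and carry one hydrogen each. The two ends of the alkyne differ as well: C5 carries a methyl group and C2 carries one hydrogen.

As drawn, from left to right, this step is a Diels-Alder reaction of a 2-pyrone with an alkyne.

What are the two molecules? The pyrone is a ring of six atoms, five carbons and one oxygen, with a carbonyl group beside the ring oxygen, so the ring is a cyclic ester. The other molecule is propyne, a chain of three carbons with a triple bond at one end.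

Which bonds form? Two bonds form, C9-C5 and C1-C2. The methyl-bearing end of the alkyne joins the carbon with the methoxy group, and the hydrogen-bearing end joins the carbon beside the ring oxygen.

What happens to the bonds already there? None is drawn as breaking. Drawn with alternating bonds, the pyrone has its double bonds at C9-C8 and C6-C1. C9-C8 drops to a single bond, C6-C1 drops to a single bond, and C8-C6 rises to a double bond. C5-C2 goes from a triple bond to a double bond.

What does the product look like? C9 and C1 are now the two bridgeheads of a bicyclic frame, joined by three bridges of two atoms each. One bridge is the ester link of carbonyl carbon and ring oxygen, one is C8 and C6 with their double bond, and one is C5 and C2 with theirs.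

What stands around the new bonds in the product? C9 has four neighbours that are not hydrogen: the methoxy oxygen, the carbonyl carbon, C8 and C5. C1 has the ring oxygen, C6, C2 and its hydrogen. The methyl group stays on C5, which is now an alkene carbon bonded to C9, and C2 keeps its hydrogen as the alkene carbon bonded to C1.

At B3LYP-D3(BJ)/def2-SVP in the gas phase: electronic energies, counted from the complex of the two partners; a bond's progress is the share made of its change in Wiberg bond order between the path's two ends. The barrier comes to 24.1 kcal/mol, the reaction energy to -27.6 kcal/mol. At the saddle point C9-C5 measures 2.52 Å (bond order 0.21) and C1-C2 measures 2.00 Å (bond order 0.46).

34%: so far, on the mean, the two forming bonds have come at the saddle point; over 375 steps of the class, computed alike, the median is 33%, and the middle eight tenths run from 31% to 34%: this step lies at the upper edge of that span, within a point of its end. These steps split at their median reaction energy, -32.2 kcal/mol: the more downhill half has its saddle points at a median of 32%, the other half at 34%: in this class the bonds have come less far at the saddle points of the more downhill steps; this step is of the less downhill half. Over 167 classes computed alike the classes' saddle points lie at a median of 26% in the most downhill third of the classes, by their median reaction energies (-107.9 kcal/mol to -35.0 kcal/mol), of 39% in the middle third and of 51% in the third at the uphill end (-7.8 kcal/mol to +38.4 kcal/mol); this step's class, at -32.2 kcal/mol, stands in the middle third; for related steps textbooks know this direction, the more downhill the earlier the saddle point, as the Hammond postulate. A next step of this step's class has 2 points to allow for around the class's median: eight of ten or more of its steps keep within that; less far the more downhill that next step is.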